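We start with the groups on the reacting atoms in the step on the board, `CC(=O)[CH:8]=[N+:7]=[N-:9].CCO[C:5]#[CH:3]>>CCO[C:5]1=[CH:3][C@H:8](C(C)=O)[N:7]=[N:9]1`. On the left, C8 carries a hydrogen and an acetyl group, and it is bonded to N7, which has a formal plus charge, while the end nitrogen N9 has a formal minus charge. In the other molecule, C5 carries the ethoxy group and C3 carries a hydrogen, with a triple bond between them. On the right, C8-C3 and N9-C5 are new bonds, so a ring of five atoms closes through C8, C3, C5, N9 and N7. C8-N7 drops to a single bond, and C3-C5 is drawn as a double bond. The step drawn here, read from left to right, is a 1,3-dipolar cycloaddition of a diazo compound to an alkyne.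

The saddle point and the minima on both sides were optimised at B3LYP-D3(BJ)/def2-SVP, and every other level here is a single point on those geometries. At the saddle point the reacting atoms form a ring of five atoms, and the carbonyl group on C8 is s-trans. How high does this saddle point stand, and how far does that number differ from level to level? For the energies that we now write up, unless something else is named, an energy here is an electronic energy at B3LYP-D3(BJ)/def2-SVP in the gas phase and a barrier is counted from the separated molecules.

We take the shifts one level at a time. With B3LYP-D3(BJ)/def2-SVP as the reference, B3LYP/6-31G(d)//B3LYP-D3(BJ)/def2-SVP gives a barrier, counted from the separated molecules, that is 4.3 kcal/mol higher, in electronic energy in the gas phase. Next we keep that basis set and change the functional. With B3LYP-D3(BJ)/def2-SVP as the reference, M06-2X/6-31G(d)//B3LYP-D3(BJ)/def2-SVP gives a barrier, counted from the separated molecules, that is 1.5 kcal/mol higher, in electronic energy in the gas phase.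

What do the barriers themselves come to? Our reference is a barrier of 14.9 kcal/mol at B3LYP-D3(BJ)/def2-SVP in the gas phase, in electronic energy, above the separated molecules. The first single point gives a barrier of 19.2 kcal/mol at B3LYP/6-31G(d)//B3LYP-D3(BJ)/def2-SVP in the gas phase, in electronic energy, above the separated molecules. The second gives a barrier of 16.4 kcal/mol at M06-2X/6-31G(d)//B3LYP-D3(BJ)/def2-SVP in the gas phase, in electronic energy, above the separated molecules.

Now we turn to the two ends of the step. What energy separates them? The reference level gives a reaction energy of -55.6 kcal/mol at B3LYP-D3(BJ)/def2-SVP in the gas phase, in electronic energy, between the separate, relaxed molecules of the two sides. The first single point gives a reaction energy of -54.0 kcal/mol at B3LYP/6-31G(d)//B3LYP-D3(BJ)/def2-SVP in the gas phase, in electronic energy, between the separate, relaxed molecules of the two sides. The second gives a reaction energy of -61.4 kcal/mol at M06-2X/6-31G(d)//B3LYP-D3(BJ)/def2-SVP in the gas phase, in electronic energy, between the separate, relaxed molecules of the two sides.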